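The forecaster could see the drawn structures, the list of bonds that change, the level and the medium, and it could see no number from the calculation. The step on view is `[H]/N=[C:8]([O:9]C)/[C:2](C)=[C:3](\C)N>>C[O:9][C:3](C)(N)[C:2](C)=[C:8]=N`. On the left the methoxy group sits on C8, which also carries the imine nitrogen. On the right it sits on C3, which keeps its amino group and its methyl group. C8-O9 breaks and C3-O9 forms. C2-C3 drops to a single bond, and C8-C2 rises to a double bond.

What would such a shift cost? The forecaster pictured O9 bridging C8 and C3 in a ring of four atoms. It reasoned that the oxygen must keep partial bonds to two carbons set apart from each other. It judged the orbital overlap in this kind of shift to be poor. The forecaster thought the substituents should soften the cost somewhat. It argued that the amino group on C3 and the imine nitrogen on C8 should polarise the breaking bond toward a leaving methoxide. That leaning was thought to lower the barrier below that of an unsubstituted alkene. The forecaster still expected the shift to stay costly.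

Where along the path should the saddle point lie? The forecaster reasoned that the product loses the conjugation of the imidate and is likely higher in energy than the reactant. It concluded that the saddle point should sit toward the product end. The new carbon-oxygen bond was thought to be fairly developed there, and the old one should be stretched. The forecaster expected the breaking bond to be slightly shorter than the forming one.

Does the path pause anywhere? The path runs in one stage, with a single imaginary frequency of 468i cm-1.

How high is the climb? Energy enters now, and unless something else is named, an energy here is an electronic energy at M06-2X/def2-TZVP on geometries from B3LYP-D3(BJ)/def2-SVP in the gas phase, and a barrier is counted from the minimum at the reactant end of the path. The calculation gives a barrier of 56.5 kcal/mol in electronic energy above the minimum at the reactant end of the path at M06-2X/def2-TZVP//B3LYP-D3(BJ)/def2-SVP in the gas phase. The blind forecast of 44.0 kcal/mol for the barrier in electronic energy above the minimum at the reactant end of the path at M06-2X/def2-TZVP//B3LYP-D3(BJ)/def2-SVP in the gas phase came out 12.5 kcal/mol too low. The whole step comes with a 16.8 kcal/mol reaction energy in electronic energy between the minima at the two ends of the path at M06-2X/def2-TZVP//B3LYP-D3(BJ)/def2-SVP in the gas phase.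

What do the two carbon-oxygen bonds measure at the top of the climb? For the breaking bond, the path runs from C8-O9 measuring 1.39 Å at the reactant end of the path to C8-O9 measuring 1.76 Å at the transition state. The forecast of 1.95 Å for C8-O9 came out 0.19 Å too long. For the other bond, the optimised structure has C3-O9 measuring 1.93 Å. The forecast of 2.05 Å for C3-O9 came out 0.12 Å too long, which counts as a hit. The finished bond has C3-O9 measuring 1.44 Å at the product end of the path. C8-O9 at the transition state, 1.76 Å, is shorter than C3-O9, 1.93 Å.

How do the charges shift on the way up? Charges are IAO charges and bond orders are Wiberg bond orders in the IAO basis, at B3LYP-D3(BJ)/def2-SVP. The calculation sets C3 with a charge of 0.14 e at the reactant end of the path beside C3 with a charge of 0.31 e at the transition state. Next stands C8 with a charge of 0.33 e at the reactant end of the path beside C8 with a charge of 0.28 e at the transition state. The third pair is O9 with a charge of -0.38 e at the reactant end of the path and O9 with a charge of -0.43 e at the transition state.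

How far have the bonds come, and where on the path does the saddle point stand? The computed structure has a bond order of 0.38 for C3-O9 and a bond order of 0.48 for C8-O9. In the carbon chain there are a bond order of 1.05 for C2-C3 and a bond order of 1.47 for C8-C2. C3-O9 stands at 42% of its change in bond order, and C8-O9 stands at 51% of its change in bond order. Of the stretching of the two forming and breaking bonds in the imaginary mode, C8-O9 makes up 68%. The two forming and breaking bonds have made 47% of their change in bond order on average at the transition state, with a synchronicity of 0.91 at the transition state. The blind forecast that the transition state would be late does not hold: the transition state is central.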